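How far has the one new bond come at the transition state of the step `CO[C:2](=[CH2:6])[CH-:7][N+:4]#[C:3]c1ccc(Cl)cc1>>CO[C:2]1=[CH:7][N:4]=[C:3](c2ccc(Cl)cc2)[CH2:6]1`? The step drawn here, read from left to right, is a 1,5-electrocyclisation of a C-vinyl nitrile ylide.

In the drawn reactant, C7 carries the formal negative charge and N4 the formal positive charge. N4 is triple-bonded to C3, which bears the chlorophenyl group. C7 is joined to C2, and C2 holds the methoxy group and a double bond to the methylene end, C6. The product is a five-membered ring with one nitrogen atom in it. The drawing asks for one new bond, C3-C6, which closes the ring, and no bond breaks. Around the new bond the bonding shifts: C2-C6 drops to a single bond, C7-C2 rises to a double bond, and C3-N4 goes from triple to double. C7-N4 is drawn single on both sides. The substituents therefore stand on two reacting atoms: the methoxy group on C2, next to C6, and the chlorophenyl group on C3, at one end of the new bond.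

This leaves several questions open. How wide is the gap between C3 and C6 at the saddle point, and how have the neighbouring bonds moved by then? Does either end of the new bond change its charge? How high is the barrier, and where does the step end?

The bond orders are of Wiberg's kind, in the IAO basis and the charges are IAO charges, at B3LYP-D3(BJ)/def2-SVP. The optimised saddle point has C3-C6 at 2.43 Å at the transition state and a C3-C6 bond order of 0.30. The finished ring bond has C3-C6 at 1.52 Å at the product end of the path. C3-C6 has covered 25% of the way to its product bond order at the transition state, and the transition state is early. At C2, the carbon with the methoxy group, the same structure shows a C2-C6 bond order of 1.49 at the transition state and a C7-C2 bond order of 1.24. On the nitrogen side it shows a C3-N4 bond order of 1.83 and a C7-N4 bond order of 1.43. Do these changes come in separate stages? Along the path the bonds change in one stage.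

Now the two ends of the new bond. The calculation places C3 with a charge of -0.06 e at the reactant end of the path and C3 with a charge of 0.03 e at the transition state. The methylene end has C6 with a charge of -0.42 e at the reactant end of the path and C6 with a charge of -0.42 e at the transition state.

What remains is the energy. The setting, unless another is named: electronic energy, ωB97M-V/def2-TZVP//B3LYP-D3(BJ)/def2-SVP, the gas phase, with a barrier measured from the minimum at the reactant end of the path. The climb to the saddle point comes out as a barrier of 11.2 kcal/mol above the minimum at the reactant end of the path, in electronic energy at ωB97M-V/def2-TZVP//B3LYP-D3(BJ)/def2-SVP in the gas phase. The closed ring lies at the end of the step, with a -45.2 kcal/mol reaction energy between the minima at the two ends of the path, in electronic energy at ωB97M-V/def2-TZVP//B3LYP-D3(BJ)/def2-SVP in the gas phase.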